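`C/[CH:9]=[N+:7](/C)[O-:4].C/[CH:8]=[CH:3]/C(F)(F)F>>C[C@@H:9]1[N:7](C)[O:4][C@@H:3](C(F)(F)F)[C@@H:8]1C`

`C/[CH:9]=[N+:7](/C)[O-:4].C/[CH:8]=[CH:3]/C>>C[C@H:9]1[N:7](C)[O:4][C@H:3](C)[C@H:8]1C`

The pair shown is made of two reactions of a single class: each time, from left to right as drawn, a 1,3-dipolar cycloaddition of a nitrone to an alkene.

A single group separates the two reactions: the group on C3, a trifluoromethyl group in the trifluoromethyl member and a methyl group in the methyl member. On the left-hand side of each reaction stand two separate molecules. One is the nitrone, with C9 double-bonded to N7, a positive formal charge on N7 and a negative one on O4. The other is an alkene with a double bond between C8 and C3, and this molecule carries the changed group. On the right-hand side of each reaction stands one molecule, a saturated ring of five atoms running C9, N7, O4, C3, C8 and back to C9. Two bonds form, in both members alike: C9-C8 and O4-C3. The right-hand side has neither of the drawn double bonds: C9-N7 drops to a single bond, C8-C3 drops to a single bond, and the formal charges on N7 and O4 are gone. The changed group stands directly on C3, an atom whose bonds change: on the left-hand side it is attached to an alkene carbon, and on the right-hand side to the ring carbon bonded to O4 and C8.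

Neither the kind of energy nor the medium changes: each number is an electronic reaction energy in the gas phase; reactants and products keep the structures optimised at B3LYP-D3(BJ)/def2-SVP, at whichever level their energy is computed; two reaction energies within 1.0 kcal/mol of each other are too close to call; otherwise the more negative one is named as the lower; both reaction energies are defined alike: the difference between the separate, relaxed molecules of the two sides, with the left-hand side subtracted.

The trifluoromethyl member's reaction energy at M06-2X/def2-TZVP amounts to -30.3 kcal/mol, the methyl member's to -31.3 kcal/mol: too close to call, the difference being 1.0 kcal/mol.

At ωB97M-V/def2-TZVP the trifluoromethyl member shows a reaction energy of -31.8 kcal/mol, the methyl member one of -33.0 kcal/mol, so that the methyl member lies 1.2 kcal/mol lower.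

The methyl member's reaction energy less the trifluoromethyl member's equals the energy of an exchange on paper, in which the methyl member's reaction runs forwards and the trifluoromethyl member's backwards.

The shifts from M06-2X/def2-TZVP to ωB97M-V/def2-TZVP are -1.5 kcal/mol (the trifluoromethyl member) and -1.7 kcal/mol (the methyl member); that takes the difference from -1.0 kcal/mol to -1.2 kcal/mol: a change of 0.2 kcal/mol.

The count for this class covers 534 pairs built from 643 reactions: by size, reaction energies shift by 1.7 kcal/mol in the median and differences change by 0.3 kcal/mol; eight in ten differences change by no more than 0.6 kcal/mol; of 381 pairs with a lower member at M06-2X/def2-TZVP, that member is still the lower at ωB97M-V/def2-TZVP in 357, the other one in none, and the call is too close in 24; this pair is one of the pairs counted for the class.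

On a further pair from this class, take the difference at ωB97M-V/def2-TZVP to be its value at M06-2X/def2-TZVP: within 0.6 kcal/mol of that value eight times out of ten; of the 381 ranked pairs the ranking survives in 357; one reaction energy alone shifts by 1.7 kcal/mol in the median, at least double the 0.3 kcal/mol of a difference; the 0.6 kcal/mol reflects how the differences scatter, not how accurate either level is.

For this pair the rule is off by 0.2 kcal/mol, a miss within the 0.6 kcal/mol that covers eight pairs in ten; and a ranking is possible at ωB97M-V/def2-TZVP (the methyl member lower) but not at M06-2X/def2-TZVP.

How often such an estimate holds was counted on some computed cases of the class; for further cases it may hold less often.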